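Start with the drawing. In `[CH:7]#[N+:3][NH-:5]` the chain runs C7, N3, N5, with a formal plus on N3 and a formal minus on N5, and the two ends, C7 and N5, each carry one hydrogen and no other group. In `[CH2:1]=[CH:4]OC(=O)OC` the double bond joins C4 to C1: C4 bears one hydrogen and the oxygen of the methyl carbonate group, and C1 is a bare methylene end.

These two molecules can meet in two ways, and each way closes a ring of five atoms. On the path named substituted carbon at nitrogen, C7-C1 forms and N5-C4 forms, as in `[CH:7]#[N+:3][NH-:5].COC(=O)O[CH:4]=[CH2:1]>>COC(=O)O[C@@H:4]1[NH:5][N:3]=[CH:7][CH2:1]1`, which leaves the carbonate-bearing carbon bonded to N5 in the ring of `COC(=O)O[C@H:4]1[CH2:1][CH:7]=[N:3][NH:5]1`. On the path named substituted carbon at carbon, C7-C4 forms and N5-C1 forms, as in `[CH:7]#[N+:3][NH-:5].COC(=O)O[CH:4]=[CH2:1]>>COC(=O)O[C@@H:4]1[CH:7]=[N:3][NH:5][CH2:1]1`, and the carbonate-bearing carbon ends up bonded to C7 in `COC(=O)O[C@@H:4]1[CH:7]=[N:3][NH:5][CH2:1]1`. On both paths C1-C4 drops to a single bond and C7-N3 drops from a triple to a double bond.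

The forecaster reasoned that the oxygen on C4 would raise the filled frontier orbital of the alkene and make C1 the nucleophilic end. It reasoned that C7 would be the electrophilic end of the other partner and that N5 would be its nucleophilic end. The forecaster expected that the best orbital match would pair C7 with C1 and N5 with C4. The forecaster expected that the path named substituted carbon at nitrogen would have the lower barrier. The forecaster guessed a size for the gap between the two barriers as well.

For what comes next, energies are given in electronic energy at ωB97M-V/def2-TZVP//B3LYP-D3(BJ)/def2-SVP in the gas phase, unless something else is named, and a barrier is counted from the separated molecules. The blind forecast that the substituted carbon at nitrogen path would have the lower barrier holds: the barrier in electronic energy above the separated molecules at ωB97M-V/def2-TZVP//B3LYP-D3(BJ)/def2-SVP in the gas phase on the substituted carbon at nitrogen path, 7.7 kcal/mol, is lower than that on the substituted carbon at carbon path, 10.0 kcal/mol. On the size of the gap, the blind forecast of 3.0 kcal/mol for the gap by which the substituted carbon at nitrogen path would lie below the other, both barriers taken in electronic energy above the separated molecules at ωB97M-V/def2-TZVP//B3LYP-D3(BJ)/def2-SVP in the gas phase, came out 0.7 kcal/mol too large, which counts as a hit.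

Now to the two paths themselves. The substituted carbon at nitrogen path is favoured over the substituted carbon at carbon path, of the paths computed. In plain numbers, the barrier in electronic energy above the separated molecules at ωB97M-V/def2-TZVP//B3LYP-D3(BJ)/def2-SVP in the gas phase of the substituted carbon at nitrogen path lies 2.3 kcal/mol below that of the substituted carbon at carbon path. The same pair of paths can be read a second way: the barrier in electronic energy above the separated molecules at B3LYP-D3(BJ)/def2-SVP in the gas phase on the substituted carbon at nitrogen path, 4.2 kcal/mol, is lower than that on the substituted carbon at carbon path, 6.2 kcal/mol. Each path ends in its own ring, and the two rings can be set against each other: the reaction energy in electronic energy between the separate, relaxed molecules of the two sides at ωB97M-V/def2-TZVP//B3LYP-D3(BJ)/def2-SVP in the gas phase on the substituted carbon at nitrogen path, -74.4 kcal/mol, is lower than that on the substituted carbon at carbon path, -66.9 kcal/mol.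

For a chemist the next question is what the two transition states look like. A word on terms comes first: the charges are IAO charges and the bond orders are of Wiberg's kind, in the IAO basis, at B3LYP-D3(BJ)/def2-SVP. The transition state is early in both paths. The two paths are about the same in the mean share of their change in bond order that the two forming bonds have made and the charge on C7, all at the transition state. One quantity that does part them is the synchronicity: the synchronicity at the transition state of the substituted carbon at carbon path, 0.99, is larger than that at the transition state of the substituted carbon at nitrogen path, 0.82. At the transition state of the substituted carbon at carbon path, C7-C4 and N5-C1 are about equally far along.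

Then there is N5, the atom drawn with the formal minus in the starting molecule, and one of the atoms that gains a new bond on each path. The charge on N5 at the transition state of the substituted carbon at nitrogen path, -0.37 e, is more negative than that at the transition state of the substituted carbon at carbon path, -0.33 e. Does the charge on N5 at the transition state go along with the barrier?

In this pair the lower barrier in electronic energy above the separated molecules at ωB97M-V/def2-TZVP//B3LYP-D3(BJ)/def2-SVP in the gas phase goes with the more negative charge on N5 at the transition state.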